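Groups first. In `CC(C)(C)[CH:4]=[C:9]=O` a tert-butyl group and a hydrogen sit on C4, and C4 is double-bonded to C9, which carries its own oxygen. In `[O:6]=[C:8]=CBr` the carbon joined to C8 holds a bromine atom and a hydrogen, and C8 is double-bonded to O6. The tert-butyl group therefore stands directly on a reacting atom, while the bromine stands one carbon away from C8.

Now the other side, `CC(C)(C)[C@@H:4]1[C:9](=O)[O:6]/[C:8]1=C\Br`. Two bonds form: C4-C8 and C9-O6 are the new bonds. C4-C9 drops to a single bond, and C8-O6 drops to a single bond. C4, C9, O6 and C8 now make a four-membered ring with one oxygen and three carbons. C9 keeps its outer oxygen as a carbonyl group, and the bromine-bearing carbon is joined to C8 by a double bond. The tert-butyl group stays on C4.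

As drawn, from left to right, this step is a [2+2] cycloaddition of two ketenes to a 4-alkylidene beta-lactone (the diketene type).

The saddle point and the minima on both sides were optimised at B3LYP-D3(BJ)/def2-SVP in the gas phase. Every other level here is a single point on those structures. Two questions are open. How high is this one saddle point at each level? And what gap separates each number from the one at the level of the optimisation?

Unless something else is named, an energy here is an electronic energy at B3LYP-D3(BJ)/def2-SVP in the gas phase, and a barrier is counted from the separated molecules. The calculation starts from a 12.4 kcal/mol barrier in electronic energy above the separated molecules at B3LYP-D3(BJ)/def2-SVP in the gas phase. Keeping the structures and changing the level brings a 9.1 kcal/mol barrier in electronic energy above the separated molecules at PBE0-D3(BJ)/def2-SVP//B3LYP-D3(BJ)/def2-SVP in the gas phase. Next in line, with the basis set as the one thing changed, comes a 9.7 kcal/mol barrier in electronic energy above the separated molecules at PBE0-D3(BJ)/def2-TZVP//B3LYP-D3(BJ)/def2-SVP in the gas phase. Last, a different functional on that same basis set gives a 13.4 kcal/mol barrier in electronic energy above the separated molecules at ωB97M-V/def2-TZVP//B3LYP-D3(BJ)/def2-SVP in the gas phase.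

What energy separates the two sides of the step, level by level? The level of the optimisation has a -35.6 kcal/mol reaction energy in electronic energy between the separate, relaxed molecules of the two sides at B3LYP-D3(BJ)/def2-SVP in the gas phase. Taking the levels in the same order, the next entry is a -43.5 kcal/mol reaction energy in electronic energy between the separate, relaxed molecules of the two sides at PBE0-D3(BJ)/def2-SVP//B3LYP-D3(BJ)/def2-SVP in the gas phase. After it comes a -38.5 kcal/mol reaction energy in electronic energy between the separate, relaxed molecules of the two sides at PBE0-D3(BJ)/def2-TZVP//B3LYP-D3(BJ)/def2-SVP in the gas phase. The final entry is a -35.9 kcal/mol reaction energy in electronic energy between the separate, relaxed molecules of the two sides at ωB97M-V/def2-TZVP//B3LYP-D3(BJ)/def2-SVP in the gas phase.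

Back to the barrier, now set against the number at the level of the optimisation, in the same order of levels. Going from B3LYP-D3(BJ)/def2-SVP to PBE0-D3(BJ)/def2-SVP//B3LYP-D3(BJ)/def2-SVP, in electronic energy in the gas phase, lowers the barrier, counted from the separated molecules, by 3.3 kcal/mol. For the change of basis set, going from B3LYP-D3(BJ)/def2-SVP to PBE0-D3(BJ)/def2-TZVP//B3LYP-D3(BJ)/def2-SVP, in electronic energy in the gas phase, lowers the barrier, counted from the separated molecules, by 2.7 kcal/mol. And for the remaining level, going from B3LYP-D3(BJ)/def2-SVP to ωB97M-V/def2-TZVP//B3LYP-D3(BJ)/def2-SVP, in electronic energy in the gas phase, moves the barrier, counted from the separated molecules, by 1.0 kcal/mol, which counts as about the same.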